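Look first at what sits around the reacting atoms in `[O-][N+](c1cccc(C(Nc2n[c:8](c(cc2)Cl)[CH3:6])=O)c1)=O.[N:1]1([O:2])C(=O)c2c(cccc2)C1=O>>[O-][N+](=O)c1cc(C(=O)Nc2ccc(Cl)[c:8](n2)[CH2:6])ccc1.c12C([N:1]([OH:2])C(=O)c2cccc1)=O`. On the left, C6 is a methyl carbon on the ring carbon C8, and C8 stands between the ring nitrogen and the carbon that bears the chlorine. The amide group with its nitrophenyl ring sits on the other carbon next to the ring nitrogen. In the other reactant, O2 carries the unpaired electron and is bonded to N1, and N1 stands between two carbonyl groups.

What has to change? C6-H6 breaks and H6-O2 forms.

This is a hydrogen atom transfer to the phthalimide N-oxyl radical.

What should you look for from the structures alone? The forecaster saw the drawings, the bonds that change, the method and what was asked, and no number. It reasoned that the oxyl radical would prefer an electron-rich hydrogen donor. The forecaster judged this donor to be fairly electron-poor because of the ring nitrogen, the chlorine and the acylamino group. It concluded that this should raise the barrier. The forecaster expected contacts between the partners to be partly lost at the saddle point, and it concluded that this too should raise the barrier. It expected the carbon-hydrogen and oxygen-hydrogen bond strengths to nearly balance, leaving the transfer slightly uphill. The forecaster expected a roughly central and slightly late saddle point for such a transfer. It expected the forming bond to be the shorter of the two because oxygen-hydrogen bonds should be intrinsically shorter.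

So what does the transition state look like? The computed structure has H6-O2 at 1.20 Å and C6-H6 at 1.34 Å at the transition state. Beside that picture, put C6-H6 measuring 1.09 Å at the start of the path and H6-O2 measuring 0.97 Å at the path's product end.

On the forming bond, the blind guess of 1.21 Å for H6-O2 at the saddle point lay 0.01 Å too long. The forecast of 1.31 Å for C6-H6 came out 0.03 Å too short.

What about the bonds around the moving hydrogen? The ring side shows C6-C8 measuring 1.50 Å at the path's start, C6-C8 measuring 1.45 Å at the saddle and C6-C8 measuring 1.40 Å at the product end of the path. The oxyl side shows an N1-O2 separation of 1.25 Å at the path's start, N1-O2 measuring 1.32 Å in the transition state and N1-O2 measuring 1.37 Å at the product end of the path.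

How high does the barrier lie? One convention first: gas-phase electronic energy is meant, measured from the two partners' complex. The origin of both geometries and energies is OrbMol v2, which is a neural network potential. The potential imitates ωB97M-V/def2-TZVPD. Each electronic energy holds a correction from a small network taught on similar steps at the potential's target DFT level.

This step has a 24.7 kcal/mol barrier. The blind forecast of 15.0 kcal/mol for the barrier was 9.7 kcal/mol too low. Just one starting arrangement and conformer of the partners was followed.

And where does the step finish? Here you get a reaction energy that comes to 10.7 kcal/mol between the minima at either end, the products lying together as one complex. At this level, and between these minima, the transfer is further uphill than the forecaster expected. Zero-point energy is not part of the electronic energies, and a hydrogen moves in this step.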